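In `O=[C:7]=[C:8](Cl)Cl`, C8 carries two chlorine atoms and is doubly bonded to C7, and C7 is doubly bonded to oxygen. In `COC(=O)C[C:9]#[C:1]C`, C1 and C9 share a triple bond; C1 carries a methyl group, and C9 carries a methylene group that leads to the ester group. The step as drawn is `O=[C:7]=[C:8](Cl)Cl.COC(=O)C[C:9]#[C:1]C>>COC(=O)C[C:9]1=[C:1](C)[C:7](=O)[C:8]1(Cl)Cl`. Two bonds form, C8-C9 and C7-C1, and C1, C9, C8 and C7 end up in a four-membered ring. C8-C7 drops to a single bond, and the link between C1 and C9 is a double bond in the product. The oxygen stays on C7, both chlorine atoms stay on C8, the methyl group stays on C1 and the methylene group stays on C9. The step drawn here, read from left to right, is a [2+2] cycloaddition of a ketene with an alkyne to a cyclobutenone.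

The saddle point of this step and the minima on both sides were optimised at B3LYP-D3(BJ)/def2-SVP. Every other level named here is a single point on those geometries. How high is the barrier at the geometry's own level? What does moving to each of the other levels do to that number, and what happens to the energy between the two sides?

The level is B3LYP-D3(BJ)/def2-SVP in the gas phase, the energies are given in electronic energy and a barrier is counted from the separated molecules, unless something else is named. The shifts come ahead of the barriers, one level at a time. With B3LYP-D3(BJ)/def2-SVP as the reference, B3LYP/6-31G(d)//B3LYP-D3(BJ)/def2-SVP gives a barrier, counted from the separated molecules, that is 9.7 kcal/mol higher, in electronic energy in the gas phase. The next level uses another functional and another basis set. With B3LYP-D3(BJ)/def2-SVP as the reference, PBE0-D3(BJ)/def2-TZVP//B3LYP-D3(BJ)/def2-SVP gives a barrier, counted from the separated molecules, that is 1.2 kcal/mol higher, in electronic energy in the gas phase. Two levels remain, ωB97M-V/def2-TZVP and ωB97X-D/def2-SVP. With B3LYP-D3(BJ)/def2-SVP as the reference, ωB97M-V/def2-TZVP//B3LYP-D3(BJ)/def2-SVP gives a barrier, counted from the separated molecules, that is 7.4 kcal/mol higher, in electronic energy in the gas phase. For the remaining one, with B3LYP-D3(BJ)/def2-SVP as the reference, ωB97X-D/def2-SVP//B3LYP-D3(BJ)/def2-SVP gives a barrier, counted from the separated molecules, that is 5.3 kcal/mol higher, in electronic energy in the gas phase.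

Now the barriers themselves, in the same order, starting from the geometry's own level. The step has a barrier of 5.3 kcal/mol above the separated molecules, in electronic energy at B3LYP-D3(BJ)/def2-SVP in the gas phase. The next entry is a barrier of 15.0 kcal/mol above the separated molecules, in electronic energy at B3LYP/6-31G(d)//B3LYP-D3(BJ)/def2-SVP in the gas phase. After it stands a barrier of 6.5 kcal/mol above the separated molecules, in electronic energy at PBE0-D3(BJ)/def2-TZVP//B3LYP-D3(BJ)/def2-SVP in the gas phase. The calculation then gives a barrier of 12.7 kcal/mol above the separated molecules, in electronic energy at ωB97M-V/def2-TZVP//B3LYP-D3(BJ)/def2-SVP in the gas phase. The series closes with a barrier of 10.6 kcal/mol above the separated molecules, in electronic energy at ωB97X-D/def2-SVP//B3LYP-D3(BJ)/def2-SVP in the gas phase.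

What separates the two sides of the step? The left side holds two separate molecules, and the right side holds one molecule with a four-membered ring. The geometry's own level assigns a reaction energy of -61.6 kcal/mol between the separate, relaxed molecules of the two sides, in electronic energy at B3LYP-D3(BJ)/def2-SVP in the gas phase. The next entry is a reaction energy of -54.2 kcal/mol between the separate, relaxed molecules of the two sides, in electronic energy at B3LYP/6-31G(d)//B3LYP-D3(BJ)/def2-SVP in the gas phase. After it stands a reaction energy of -63.1 kcal/mol between the separate, relaxed molecules of the two sides, in electronic energy at PBE0-D3(BJ)/def2-TZVP//B3LYP-D3(BJ)/def2-SVP in the gas phase. The calculation then gives a reaction energy of -58.5 kcal/mol between the separate, relaxed molecules of the two sides, in electronic energy at ωB97M-V/def2-TZVP//B3LYP-D3(BJ)/def2-SVP in the gas phase. The series closes with a reaction energy of -65.6 kcal/mol between the separate, relaxed molecules of the two sides, in electronic energy at ωB97X-D/def2-SVP//B3LYP-D3(BJ)/def2-SVP in the gas phase.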